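Student: When somebody quotes "the barrier" for hydroxide taking a proton off isobutyl bromide, which number is meant?

Tutor: Let us start from the molecules as drawn. In `C[CH:2](C)[CH2:1][Br:8]` the carbon C1 is a methylene group that bears Br8. Its neighbour C2 bears two methyl groups and one hydrogen, H2. The partner `[OH-:4]` is a bare anion with the charge on O4. The products are `[OH2:4]`, `[CH2:1]=[C:2](C)C` and `[Br-:8]`. To get there, O4-H2 forms, H2-C2 breaks and C1-Br8 breaks, while C2-C1 rises to a double bond. The transition state has the anti shape.

A forecaster who saw only these structures reasoned as follows. It reasoned that hydroxide in a polar aprotic continuum should act as a strong base. The forecaster thought that the strong new bond from oxygen to hydrogen would pay back the cost of the two breaking bonds early on, so the climb was expected to be moderate. For the whole reaction the forecaster argued that the charge would pass from a small oxygen anion to a large, diffuse bromide that the continuum should stabilise well. The reaction as a whole was therefore expected to release a good deal of energy.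

Now a convention is needed: unless something else is named, an energy here is an electronic energy at ωB97M-V/def2-TZVP on geometries from B3LYP-D3(BJ)/ma-def2-SVP (no p functions on hydrogen) in a conductor-like polarizable continuum model of acetonitrile, and a barrier is counted from the separated molecules; the geometries were optimised in that medium too. Under that convention the saddle point stands at a barrier of 5.7 kcal/mol in electronic energy above the separated molecules at ωB97M-V/def2-TZVP//B3LYP-D3(BJ)/ma-def2-SVP (no p functions on hydrogen) in a conductor-like polarizable continuum model of acetonitrile. The blind forecast of 17.0 kcal/mol for the barrier in electronic energy above the separated molecules at ωB97M-V/def2-TZVP//B3LYP-D3(BJ)/ma-def2-SVP (no p functions on hydrogen) in a conductor-like polarizable continuum model of acetonitrile came out 11.3 kcal/mol too high. On the energy of the whole reaction, the blind forecast of -36.0 kcal/mol for the reaction energy in electronic energy between the separate, relaxed molecules of the two sides at ωB97M-V/def2-TZVP//B3LYP-D3(BJ)/ma-def2-SVP (no p functions on hydrogen) in a conductor-like polarizable continuum model of acetonitrile came out 8.8 kcal/mol too high.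

That is one number among several for the same saddle point. Zero-point energy is the vibrational energy that a molecule keeps even in its lowest state. Once it is included, the calculation yields a barrier of 3.7 kcal/mol in electronic energy with zero-point energy above the separated molecules at ωB97M-V/def2-TZVP//B3LYP-D3(BJ)/ma-def2-SVP (no p functions on hydrogen) in a conductor-like polarizable continuum model of acetonitrile. The thermal terms then lead to a barrier of 3.3 kcal/mol in enthalpy above the separated molecules at ωB97M-V/def2-TZVP//B3LYP-D3(BJ)/ma-def2-SVP (no p functions on hydrogen) in a conductor-like polarizable continuum model of acetonitrile. The next kind of energy brings a barrier of 11.3 kcal/mol in free energy (harmonic, 1 atm) above the separated molecules at ωB97M-V/def2-TZVP//B3LYP-D3(BJ)/ma-def2-SVP (no p functions on hydrogen) in a conductor-like polarizable continuum model of acetonitrile. With the other treatment of the low modes one finds a barrier of 11.6 kcal/mol in free energy (low modes after Grimme, 1 atm) above the separated molecules at ωB97M-V/def2-TZVP//B3LYP-D3(BJ)/ma-def2-SVP (no p functions on hydrogen) in a conductor-like polarizable continuum model of acetonitrile. A change of the standard state leaves a barrier of 9.4 kcal/mol in free energy (harmonic, 1 M) above the separated molecules at ωB97M-V/def2-TZVP//B3LYP-D3(BJ)/ma-def2-SVP (no p functions on hydrogen) in a conductor-like polarizable continuum model of acetonitrile, and with both changes made the result is a barrier of 9.7 kcal/mol in free energy (low modes after Grimme, 1 M) above the separated molecules at ωB97M-V/def2-TZVP//B3LYP-D3(BJ)/ma-def2-SVP (no p functions on hydrogen) in a conductor-like polarizable continuum model of acetonitrile.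

Last comes the level of theory: keeping the structures of the saddle point and of the minima on both sides as B3LYP-D3(BJ)/ma-def2-SVP (no p functions on hydrogen) gave them, the barrier in electronic energy above the separated molecules in a conductor-like polarizable continuum model of acetonitrile is 6.3 kcal/mol at B3LYP-D3(BJ)/ma-def2-SVP (no p functions on hydrogen), 5.7 kcal/mol at M06-2X/def2-TZVP, 1.7 kcal/mol at PBE0-D3(BJ)/def2-TZVP and 5.7 kcal/mol at ωB97M-V/def2-TZVP.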